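I start with what the forecaster could see: the structures, the bonds that change, the level and the medium. It could see no number of the calculation. So I begin where it began, with the drawing.

The reaction as drawn is `C[CH:5](O)[CH:6](C)[NH2:7].[H]/[N:9]=[CH:3]/C>>[H]/[N:7]=[CH:6]\C.C[CH:3]([NH2:9])[CH:5](C)O`. Partner A is `CC(N)C(C)O`, which bears H7, C5, C6 and N7, and partner B is `[H]/[N:9]=[CH:3]/C`, which bears C3 and N9.

I read the atoms one by one. C5 carries a hydroxyl group and a methyl group, and it is joined to C6. C6 carries a methyl group and N7. N7 carries H7 and one further hydrogen. In partner B, C3 carries a methyl group and is doubly bonded to N9, and N9 carries a hydrogen.

Now the changes. C5-C6 breaks and H7-N7 breaks. C5-C3 forms and N9-H7 forms. So two bonds form and two break. C6-N7 rises to a double bond, and C3-N9 drops to a single bond. H7, N7, C6, C5, C3 and N9 make up a ring of six atoms at the transition state. I commit to that reading and move on to the forecast.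

The forecaster reasoned that the same two constitutions would stand on both sides of the arrow. It reasoned that the step should then be close to thermoneutral. The forecaster concluded that the transition state should sit centrally.

The forecaster reasoned that a carbon-carbon sigma bond should be far costlier to break in this cyclic way than a carbon-hydrogen bond in an ordinary ene reaction. It thought C5 would have to bond to C6 and C3 at once with poor overlap. It judged that the barrier should lie in the range of sigma-bond metatheses.

For H7 the forecaster expected a near-symmetric exchange between two nitrogens. It expected N9-H7 and H7-N7 to be stretched to similar lengths. It expected N9-H7 to be marginally longer than H7-N7 because the carbon-carbon reorganisation should lag slightly.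

Now I turn to the calculation. I check the shape of the path. The path has a single stage. The vibrational analysis gives a single imaginary frequency of 433i cm-1.

The frontier orbitals of the two partners come next. The gap from the HOMO of partner A to the LUMO of partner B at B3LYP-D3(BJ)/def2-SVP, 6.4 eV, is smaller than the gap from the HOMO of partner B to the LUMO of partner A at B3LYP-D3(BJ)/def2-SVP, 8.0 eV.

How high is the climb? Barriers are counted from the complex of the two partners; unless something else is named they are given in electronic energy, in the gas phase, at M06-2X/def2-TZVP//B3LYP-D3(BJ)/def2-SVP. The calculation arrives at a barrier of 82.5 kcal/mol in electronic energy above the complex of the two partners at M06-2X/def2-TZVP//B3LYP-D3(BJ)/def2-SVP in the gas phase. The blind forecast of 45.0 kcal/mol for the barrier in electronic energy above the complex of the two partners at M06-2X/def2-TZVP//B3LYP-D3(BJ)/def2-SVP in the gas phase lies 37.5 kcal/mol under the calculated value.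

Next I follow the hydrogen. In the calculation H7 sits on N7, with H7-N7 at 1.02 Å at the reactant end of the path. The following value for this bond is H7-N7 at 1.09 Å at the transition state. The forecast of 1.26 Å for H7-N7 is 0.17 Å longer than the calculated value.

On the receiving side stands N9-H7 at 1.58 Å. The forecast of 1.30 Å for N9-H7 is 0.28 Å shorter than the calculated value. For this bond the path closes with N9-H7 at 1.02 Å at the product end of the path.

Now the heavy atoms. The bond under cleavage goes through C5-C6 at 1.55 Å at the reactant end of the path, then C5-C6 at 2.54 Å at the transition state. On the other side of C5 I find C5-C3 at 2.39 Å, and the path closes with C5-C3 at 1.55 Å at the product end of the path.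

Lengths alone do not settle my last question, so I need one more measure. The charges are IAO charges and the bond orders are of Wiberg's kind, in the IAO basis, at B3LYP-D3(BJ)/def2-SVP.

The two carbon-carbon contacts show C5-C6 with a bond order of 0.30 at the transition state and C5-C3 with a bond order of 0.34. The two contacts to H7 show H7-N7 with a bond order of 0.68 and N9-H7 with a bond order of 0.23. The two carbon-nitrogen bonds show C6-N7 with a bond order of 1.50 and C3-N9 with a bond order of 1.55.

I convert these into progress, one pair at a time. C5-C6 has covered 69% of the way to its product bond order, and C5-C3 has covered 35% of the way to its product bond order. H7-N7 has covered 25% of the way to its product bond order, and N9-H7 has covered 23% of the way to its product bond order. Along the path H7-N7 lags behind C5-C6. The forecaster's guess that the carbon-carbon reorganisation would lag slightly does not hold. On average the four forming and breaking bonds stand at 38% of their change in bond order at the transition state. The calculation also assigns a synchronicity of 0.73 at the transition state.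

That leaves the look of the step. The blind forecast that the transition state would be central does not hold: the transition state is early.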